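Start with the drawing, `[CH2:9]=[CH:1][CH:7]=[CH2:5].O=C[C:2](Cl)=[CH2:6]>>O=C[C@:2]1(Cl)[CH2:5][CH:7]=[CH:1][CH2:9][CH2:6]1`: C2 carries a chlorine and a formyl group, while C6 is a bare methylene end. The diene ends, C5 and C9, are methylene carbons too, and C1 and C7 sit between them. Two bonds form, C5-C2 and C9-C6, and these close a six-membered ring. C9-C1, C7-C5 and C6-C2 each drop to a single bond, and C1-C7 rises to a double bond.

The step drawn here, read from left to right, is a Diels-Alder reaction.

The forecaster reasoned that the aldehyde and chlorine on one carbon would make the alkene strongly electron-poor. That should bring its empty orbital closer to the filled orbital of the diene and give a noticeably lower barrier than an unactivated alkene would have. The forecaster expected the trade of pi bonds for sigma bonds to be strongly exothermic, and it judged that the carbon bearing chlorine and aldehyde would trim that gain slightly.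

The path followed here is the exo one, with the formyl group s-cis to the C6-C2 double bond and the reacting atoms in a ring of six at the transition state. The setting, unless another is named: electronic energy, ωB97M-V/def2-TZVP//B3LYP-D3(BJ)/def2-SVP, the gas phase, with a barrier measured from the separated molecules. For this path the calculation finds a 16.6 kcal/mol barrier at ωB97M-V/def2-TZVP//B3LYP-D3(BJ)/def2-SVP in the gas phase, in electronic energy, above the separated molecules. The blind forecast of 20.0 kcal/mol for the barrier in electronic energy above the separated molecules at ωB97M-V/def2-TZVP//B3LYP-D3(BJ)/def2-SVP in the gas phase proved 3.4 kcal/mol too high.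

Now for the other ways of quoting the same saddle point. Next in line comes an 18.6 kcal/mol barrier at ωB97M-V/def2-TZVP//B3LYP-D3(BJ)/def2-SVP in the gas phase, in electronic energy with zero-point energy, above the separated molecules.

The enthalpy of activation is the heat content of the transition state minus that of the starting molecules, with zero-point and thermal motion included. Here that climb comes out as a 17.8 kcal/mol barrier at ωB97M-V/def2-TZVP//B3LYP-D3(BJ)/def2-SVP in the gas phase, in enthalpy, above the separated molecules.

Free energy is the next stop, at a 31.0 kcal/mol barrier at ωB97M-V/def2-TZVP//B3LYP-D3(BJ)/def2-SVP in the gas phase, in free energy (harmonic, 1 atm), above the separated molecules. A separate treatment of the soft vibrations yields a 31.4 kcal/mol barrier at ωB97M-V/def2-TZVP//B3LYP-D3(BJ)/def2-SVP in the gas phase, in free energy (low modes after Grimme, 1 atm), above the separated molecules. A change of standard state yields a 29.1 kcal/mol barrier at ωB97M-V/def2-TZVP//B3LYP-D3(BJ)/def2-SVP in the gas phase, in free energy (harmonic, 1 M), above the separated molecules. Both changes at once yield a 29.5 kcal/mol barrier at ωB97M-V/def2-TZVP//B3LYP-D3(BJ)/def2-SVP in the gas phase, in free energy (low modes after Grimme, 1 M), above the separated molecules.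

From where does the climb begin? The saddle point also stands at a 17.8 kcal/mol barrier at ωB97M-V/def2-TZVP//B3LYP-D3(BJ)/def2-SVP in the gas phase, in electronic energy, above the complex of the two partners. The same starting point also carries a 20.7 kcal/mol barrier at ωB97M-V/def2-TZVP//B3LYP-D3(BJ)/def2-SVP in the gas phase, in free energy (low modes after Grimme, 1 atm), above the complex of the two partners. Counted from the complex of the two partners the barrier in electronic energy at B3LYP-D3(BJ)/def2-SVP in the gas phase is 3.1 kcal/mol higher than counted from the separated molecules. Keep basis-set superposition in mind: with a double-zeta basis, partners that sit close use each other's basis functions, so the complex and the saddle point both come out a few kcal/mol too low relative to the separated molecules.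

Last comes the ring product. The path ends at a -47.1 kcal/mol reaction energy at ωB97M-V/def2-TZVP//B3LYP-D3(BJ)/def2-SVP in the gas phase, in electronic energy, between the minima at the two ends of the path. The geometry method has a -44.4 kcal/mol reaction energy at B3LYP-D3(BJ)/def2-SVP in the gas phase, in electronic energy, between the minima at the two ends of the path. The separate molecules come to a -48.7 kcal/mol reaction energy at ωB97M-V/def2-TZVP//B3LYP-D3(BJ)/def2-SVP in the gas phase, in electronic energy, between the separate, relaxed molecules of the two sides. The blind forecast of -38.0 kcal/mol for the reaction energy in electronic energy between the separate, relaxed molecules of the two sides at ωB97M-V/def2-TZVP//B3LYP-D3(BJ)/def2-SVP in the gas phase proved 10.7 kcal/mol too high.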